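In `O=[c:8]1[o:5][c:7](-c2cccc(-c3ccccn3)c2)[n:6][s:1]1>>O=[C:8]=[O:5].c1ccc(-c2cccc([C:7]#[N+:6][S-:1])c2)nc1` the bonds to be made and broken are these: C7-O5 and S1-C8 break, cutting the five-membered ring at two places and splitting it into two molecules, and no new bond joins atoms that were apart. The reactant's ring consists of S1, C8, O5, C7 and N6, with S1 joined to N6 and C8, and O5 joined to C8 and C7. C8 is a carbonyl carbon: it bears an exocyclic oxygen and stands between S1 and O5. C7 stands between O5 and N6 and carries the one carbon substituent on the ring, a phenyl ring. S1, N6 and O5 bear no group of their own. At the meta position of the phenyl ring, counted from C7, sits a pyridine ring, attached through the carbon next to its nitrogen. C8 departs with O5 and the exocyclic oxygen as carbon dioxide, in which C8-O5 rises to a double bond. In the other product, C7-N6 is drawn as a triple bond, and C7 bears the phenyl ring and N6 alone. N6 carries a formal positive charge, and S1, now terminal and joined to N6 alone, a formal negative charge.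

This reaction's class has a card (a summary in numbers, counted over reactions of one class), which rests on 41 reactions of our own computing; each is, as drawn, a loss of carbon dioxide from a 1,3,4-oxathiazol-2-one to a nitrile sulfide; they all start from a 5-phenyl-1,3,4-oxathiazol-2-one with a group in the meta position. Measured from the minimum at the reactant end of the path, every barrier here is an electronic energy at ωB97M-V/def2-TZVP//B3LYP-D3(BJ)/def2-SVP in the gas phase. 41.3 kcal/mol is the card's median barrier, and 40.7 kcal/mol to 41.9 kcal/mol holds eight of ten of its barriers. The card's test on itself: each member is left out in turn and given the median of the others; the mean absolute error is 0.5 kcal/mol, and 100% of the estimates lie within two kcal/mol. Left out in its turn, this reaction is given 41.3 kcal/mol. The calculation on this reaction itself puts the barrier at 40.7 kcal/mol. Among the card's barriers this one lies at the lower edge of the span that holds eight of ten, within 0.1 kcal/mol of that end. The estimate is 0.6 kcal/mol too high; this miss is about as large as the card's mean error, 0.5 kcal/mol. At the saddle point, for C7-O5 eight of ten of the card's reactions have 2.05 Å to 2.06 Å, the card estimates 2.05 Å, and the calculation gives 2.05 Å; for S1-C8 eight of ten of the card's reactions have 2.18 Å to 2.20 Å, the card estimates 2.19 Å, and the calculation gives 2.19 Å.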